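The forecaster could see the drawn structures, the list of bonds that change, and the question asked; no energy, length or charge from the calculation was available to it. The reactant `C[CH:7]1[O:8][C:3](=O)[NH:1]1` is a ring of four atoms: C7, which carries the methyl group and a hydrogen, is joined to O8 and to N1, and the carbonyl carbon C3 sits between O8 and N1. The products are `C[CH:7]=[O:8]` and `[NH:1]=[C:3]=O`. To get there, C7-N1 breaks and C3-O8 breaks. C7-O8 rises to a double bond, and N1-C3 rises to a double bond as well.

The forecaster reasoned that the two breaking bonds would stretch unequally. It argued that lengthening C7-N1 would put positive charge on C7, where the neighbouring O8 and the methyl group could stabilise it. It thought that the matching negative charge on N1 could spread into the adjacent carbonyl group. The alternative should be less favourable in its view, since opening C3-O8 alone would leave positive character on the carbonyl carbon and an unsupported negative oxygen. The forecaster concluded that C7-N1 would be the more stretched of the two at the saddle point, with C3-O8 the less stretched. On the barrier, the forecaster argued that a four-membered geometry would force a partly charge-separated transition state and so a costly climb, and it expected the help from O8 and the methyl group at C7 to take something off. Both breaking bonds were pictured as stretched yet still partly intact, with the new double bonds partly developed, and so the forecaster judged that the transition state would be central.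

The optimised saddle point keeps the reacting atoms in a ring of four atoms and has a single imaginary frequency of 648i cm-1. Geometry comes before energy. The carbon-nitrogen bond starts from C7-N1 at 1.46 Å at the reactant end of the path, and the saddle point has C7-N1 at 2.00 Å at the transition state. The forecast of 2.20 Å for C7-N1 is 0.20 Å longer than the calculated value. The ring carbon-oxygen bond to the carbonyl carbon is treated in the same way: the calculation finds C3-O8 at 1.39 Å at the reactant end of the path and C3-O8 at 1.83 Å at the transition state. For this second length, the forecast of 1.90 Å for C3-O8 is 0.07 Å longer than the calculated value and counts as a hit.

Lengths alone do not tell how much bonding remains. For that question, the charges are IAO charges and the bond orders are of Wiberg's kind, in the IAO basis, at B3LYP-D3(BJ)/def2-SVP. The two breaking bonds appear as C7-N1 with a bond order of 0.36 at the transition state and C3-O8 with a bond order of 0.36. The two bonds that stay in the fragments appear as C7-O8 with a bond order of 1.38 and N1-C3 with a bond order of 1.55. Expressed as progress, on average the two breaking bonds stand at 63% of their change in bond order. As to where the saddle point lies along the path, the blind forecast that the transition state would be central does not hold: the saddle point is late.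

The height of the climb remains. By convention, what follows is electronic energy at M06-2X/def2-TZVP on geometries from B3LYP-D3(BJ)/def2-SVP in the gas phase wherever nothing else is named, with each barrier counted from the minimum at the reactant end of the path. The fragmentation itself comes with an 8.4 kcal/mol reaction energy in electronic energy between the minima at the two ends of the path at M06-2X/def2-TZVP//B3LYP-D3(BJ)/def2-SVP in the gas phase. Across the methods applied to the same geometries, keeping the structures of the saddle point and of the minima on both sides as B3LYP-D3(BJ)/def2-SVP gave them, the barrier in electronic energy above the minimum at the reactant end of the path in the gas phase is 39.2 kcal/mol at B3LYP-D3(BJ)/def2-SVP, 41.0 kcal/mol at ωB97M-V/def2-TZVP and 42.2 kcal/mol at M06-2X/def2-TZVP. Regarding that height, the blind forecast of 38.0 kcal/mol for the barrier in electronic energy above the minimum at the reactant end of the path at M06-2X/def2-TZVP//B3LYP-D3(BJ)/def2-SVP in the gas phase lies 4.2 kcal/mol under the calculated value.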